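In the reaction `[H]/[N:4]=[CH:8]/C.[H]/N=[C:5](\C)[NH2:9]>>[H]/N=[C:5](\C)[NH:4][C@H:8](C)[NH2:9]`, a methyl group sits on each of the two reacting carbons, C8 and C5. A class here gathers steps in which the same bonds change; in this step two carbon-nitrogen bonds form, a carbon-nitrogen bond breaks and a carbon-nitrogen double bond becomes a single bond; its fellow members are steps that start from two molecules, from a public data set, recomputed here. The class takes in which changing bonds share an atom and leaves out all else in a structure; in size the members go up to 10 non-hydrogen atoms. The imine carries one hydrogen on C8 beside the methyl group, and a double bond joins C8 to N4, which bears one hydrogen of its own. The other molecule is an amidine: C5 holds its methyl group, an imino group and the amino nitrogen N9, which bears two hydrogens. Each reacting carbon stands in a carbon-nitrogen double bond as drawn, C8 to N4 and C5 to the imino nitrogen. Between the two molecules, N9 changes its carbon partner: the C5-N9 bond breaks and the N9-C8 bond forms. N4 becomes the new neighbour of C5 through the new C5-N4 bond, and C8-N4 drops to a single bond. At the saddle point the reacting atoms C5, N4, C8 and N9 form a ring of four atoms. In the product, an open chain, C5 bears the methyl group, the imino group and N4; N4 bears C5, C8 and its hydrogen; C8 bears hydrogen, the methyl group, N4 and the amino group of N9, and is a stereocentre. In this class two molecules meet at the saddle point; its barriers here are measured from the separated molecules, at B3LYP-D3(BJ)/def2-SVP, gas phase, on that level's own geometries and harmonic frequencies. The zero-point energy is the vibrational energy left at absolute zero; the saddle point's share less the starting point's is added to the electronic barrier. The electronic barrier of this step, 50.4 kcal/mol, becomes 52.3 kcal/mol with zero-point energy: the correction amounts to +1.9 kcal/mol. 102 steps counted for the class: a median correction of +1.2 kcal/mol, four in five between +0.1 kcal/mol and +1.9 kcal/mol; this step's correction lies at the upper end of that range. With 1.2 kcal/mol added, the electronic barrier met the barrier with zero-point energy within 1.1 kcal/mol in at least four of five counted steps; the same serves for a further step of the class. On this step the rule predicts 51.6 kcal/mol, the calculation finds 52.3 kcal/mol, 0.7 kcal/mol away, inside the margin.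

How often such an estimate holds was counted on some computed cases of the class; for further cases it may hold less often.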